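I start with what is drawn. One partner is `[CH2:3]=[CH:8][CH:6]=[O:7]`: a chain of four atoms, C3, C8, C6 and O7, with a methylene end at C3 and a carbonyl oxygen at O7. The other is `C1CO[CH:4]=[CH:9]C1`, a ring of six atoms with one oxygen in it. Its double bond joins C4 and C9. C4 carries the ring oxygen; C9 carries a ring methylene group. The product is `C1CO[C@H:4]2[O:7][CH:6]=[CH:8][CH2:3][C@H:9]2C1`, two rings sharing the C9-C4 bond.

Now the bonds. C3-C9 forms. O7-C4 forms. C8-C6 rises to a double bond. C3-C8 drops to a single bond, C6-O7 drops to a single bond, and C9-C4 drops to a single bond. The reacting atoms make a ring of six atoms at the transition state, and the arrangement is endo.

What would one expect from this alone? The forecaster reasoned that the carbonyl group makes the four-atom chain electron poor, while it reasoned that the ring oxygen on C4 makes the double bond electron rich. It thought that C9 would be the reactive end of that double bond and that C3 would be the electrophilic end of the chain. The carbon-carbon bond was therefore expected to go ahead of the carbon-oxygen bond. The forecaster pictured positive character growing on C4 that the ring oxygen would steady. It argued that the closure at oxygen should have no barrier of its own, so that the path should run in one stage with no intermediate. The forecaster judged the match of the partners good and expected energy to be released, so the transition state should come early. The barrier was expected to be middling for this kind of ring closure.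

I fix my conventions and commit to them. For the energies, what follows is electronic energy at B3LYP-D3(BJ)/def2-SVP in the gas phase wherever nothing else is named, with each barrier counted from the complex of the two partners. For the bonds, by bond order is meant the Wiberg bond order in the IAO basis.

I walk the path from the reactant end and look at the two new contacts. 2% into the stretch of the path in which the bonds change, the electronic energy at B3LYP-D3(BJ)/def2-SVP in the gas phase stands at 10.3 kcal/mol above the complex of the two partners; C3-C9 is 2.55 Å long (bond order 0.08), O7-C4 is 2.66 Å long (0.03).

Next I want the top. The transition state comes at 40% of the stretch of the path in which the bonds change. On its position, the blind forecast that the transition state would be early holds: judged by how far the bond changes have come, the transition state is early. The climb comes out as a barrier of 21.6 kcal/mol in electronic energy above the complex of the two partners at B3LYP-D3(BJ)/def2-SVP in the gas phase. Beside it stands a barrier of 26.2 kcal/mol in electronic energy above the complex of the two partners at ωB97M-V/def2-TZVP//B3LYP-D3(BJ)/def2-SVP in the gas phase. As to the height, the blind forecast of 18.0 kcal/mol for the barrier in electronic energy above the complex of the two partners at B3LYP-D3(BJ)/def2-SVP in the gas phase was 3.6 kcal/mol too low.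

Past the top I look again at the same two contacts. 76% into the stretch of the path in which the bonds change, the electronic energy at B3LYP-D3(BJ)/def2-SVP in the gas phase stands at 4.8 kcal/mol above the complex of the two partners; C3-C9 is 1.58 Å long (bond order 0.94), O7-C4 is 1.94 Å long (0.56).

Which bond goes when? C3-C9 is half changed at 38% of the stretch of the path in which the bonds change, and O7-C4 is half changed at 66% of that stretch. The blind forecast that C3-C9 would change before O7-C4 along the path holds: along the path C3-C9 changes before O7-C4.

One question is left, the shape of the path. The forecast that the path would run in one stage holds: along the path the bonds change in one stage.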